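Note to self, on this one step: `COC[N:8]=[N+:1]=[N-:3].COCC[C:6]#[CH:5]>>COCC[c:6]1[n:8](COC)[n:1][n:3][cH:5]1`.

The forecaster thought that neither molecule would be strongly activated. It reasoned that the methoxymethyl group on N8 would be a weak donor and that the methoxyethyl chain on C6 would act as a plain alkyl substituent.

As drawn, from left to right, this step is a 1,3-dipolar cycloaddition of an azide to an alkyne. Partner A is `COC[N:8]=[N+:1]=[N-:3]`, which bears N1, N3 and N8, and partner B is `[CH:5]#[C:6]CCOC`, which bears C5 and C6.

Reading off the drawing comes next. N8 is the nitrogen that carries the methoxymethyl group, N1 is the central nitrogen with the formal plus charge, and N3 is the terminal nitrogen with the formal minus charge. C5 is the terminal alkyne carbon and still bears its hydrogen, while C6 is the internal alkyne carbon and bears the methoxyethyl chain. Two bonds form, N8-C6 and N3-C5. The drawn product has a ring of five atoms: N8, N1, N3, C5 and C6. In that ring N8 keeps its methoxymethyl group and C6 keeps its chain.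

Back to the forecaster, who had only these structures. The forecaster concluded that the barrier should stand above what a strongly electron-poor alkyne would give. It assumed that the count would begin at a weakly bound complex. The forecaster argued that the two new bonds would form at different paces. It mistook N3 for the nitrogen with the most negative charge, which in an alkyl azide is really the substituted one, N8, and so reasoned that N3 would be the reactive end of the dipole. It expected N3 to pair with C5, the terminal carbon. The forecaster thought that N8 would have the harder approach to C6 with its alkyl chain. It expected N3-C5 to be the shorter of the two at the transition state and N8-C6 the longer. It reasoned that both distances would remain those of unfinished bonds. The forecaster pictured azide and alkyne as already bent appreciably, and it concluded that the transition state would sit central on the path.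

Now the calculation. The profile comes first: the path runs in one stage. Before any height, the convention: unless something else is named, barriers are counted from the complex of the two partners and given in free energy (harmonic, 1 atm), in the gas phase, at ωB97M-V/def2-TZVP//B3LYP-D3(BJ)/def2-SVP. Across the step, the calculation has a reaction energy of -58.2 kcal/mol between the minima at the two ends of the path, in free energy (harmonic, 1 atm) at ωB97M-V/def2-TZVP//B3LYP-D3(BJ)/def2-SVP in the gas phase. The height of the pass is a 27.3 kcal/mol barrier above the complex of the two partners, in free energy (harmonic, 1 atm) at ωB97M-V/def2-TZVP//B3LYP-D3(BJ)/def2-SVP in the gas phase. The blind forecast of 29.0 kcal/mol for the barrier in free energy (harmonic, 1 atm) above the complex of the two partners at ωB97M-V/def2-TZVP//B3LYP-D3(BJ)/def2-SVP in the gas phase proved 1.7 kcal/mol too high, which counts as a hit.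

Geometry of the saddle point next, one new bond at a time. Start with the bond at the internal carbon, where the optimised structure has an N8-C6 distance of 2.23 Å at the transition state. The forecast of 2.30 Å for N8-C6 proved 0.07 Å too long, which counts as a hit. Then the bond at the terminal carbon, which shows an N3-C5 distance of 2.11 Å. The forecast of 2.15 Å for N3-C5 proved 0.04 Å too long, which counts as a hit. For scale, the closed ring comes with an N8-C6 distance of 1.37 Å at the product end of the path and an N3-C5 distance of 1.36 Å.

Now the electrons. By bond order is meant the Wiberg bond order in the IAO basis, by charge the IAO charge, at B3LYP-D3(BJ)/def2-SVP. The frontier orbitals of the two partners go down here as well. Partner A has the HOMO of partner A at -7.3 eV at B3LYP-D3(BJ)/def2-SVP and the LUMO of partner A at -0.8 eV at B3LYP-D3(BJ)/def2-SVP. Partner B has the HOMO of partner B at -7.0 eV at B3LYP-D3(BJ)/def2-SVP and the LUMO of partner B at 1.0 eV at B3LYP-D3(BJ)/def2-SVP. The gap from the HOMO of partner A to the LUMO of partner B at B3LYP-D3(BJ)/def2-SVP, 8.3 eV, is larger than the gap from the HOMO of partner B to the LUMO of partner A at B3LYP-D3(BJ)/def2-SVP, 6.2 eV. On charge flow, partner A has taken up 0.04 e of charge at the transition state, and partner B has given up 0.04 e of charge at the transition state. At the alkyne carbons, the calculation sets C6 with a charge of -0.02 e at the reactant end of the path beside C6 with a charge of 0.00 e at the transition state. The terminal carbon has the pair C5 with a charge of -0.24 e at the reactant end of the path and C5 with a charge of -0.23 e at the transition state.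

How far has the bonding come at the saddle point? The two new bonds show N8-C6 with a bond order of 0.26 and N3-C5 with a bond order of 0.34. The nitrogen chain of partner A shows N8-N1 with a bond order of 1.44 and N1-N3 with a bond order of 2.10. Partner B has C6-C5 with a bond order of 2.52. On progress, N8-C6 has covered 21% of the way to its product bond order, and N3-C5 has covered 25% of the way to its product bond order. On average the two forming bonds stand at 23% of their change in bond order. The blind forecast that the transition state would be central does not hold: the saddle point is early.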